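Bonds to make and break in `C[C@H]1C[N@@+:5]([CH2:7][CH:9]=[CH2:8])([O-:2])CCc2ccc(C(F)(F)F)cc21>>c1(C(F)(F)F)cc2[C@H](C[N:5]([O:2][CH2:8][CH:9]=[CH2:7])CCc2cc1)C`: C8-O2 forms and C7-N5 breaks. Read left to right, the step is a [2,3]-sigmatropic shift of an N-allyl amine oxide.

Reading the drawing: in the reactant N5 carries the formal plus charge and O2 the formal minus. O2 sits on N5 in the product too, with both atoms neutral. C7 is the methylene on N5, C9 the central allyl carbon and C8 the terminal methylene. C9-C7 rises to a double bond, and C8-C9 becomes single. The amine ring has seven atoms. It is fused to a benzene ring bearing the trifluoromethyl group, and one ring carbon bears a methyl group. Neither group sits on a reacting atom.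

So, what does the transition state look like? How long are C8-O2 and C7-N5 there? As a reference, the two bonds in their drawn, intact forms show C7-N5 measuring 1.52 Å at the start of the path and a C8-O2 distance of 1.42 Å at the product end. The transition state has lengths of 1.94 Å for C8-O2 and 2.00 Å for C7-N5 at the saddle.

How much bonding do those stretched contacts carry? For this, the bond orders are Wiberg values, by GFN2-xTB. The saddle point has a C8-O2 bond order of 0.44 at the saddle point and a C7-N5 bond order of 0.35.

And the two carbon-carbon bonds of the allyl unit? Here the saddle point has a C9-C7 bond order of 1.49 and a C8-C9 bond order of 1.42.

Now the energies. For these, the zero is the minimum at the start of the path, with gas-phase electronic energy, except where stated. Both energies and geometries are those of OrbMol v2, which is a neural network potential.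

How high is the climb to this saddle point? The computation shows a barrier of 20.7 kcal/mol. The path started from a single initial conformer.

Where does the step finish? Computed for the whole step, there is a reaction energy of -11.5 kcal/mol between the path's two minima. The potential imitates ωB97M-V in def2-TZVPD. The energy of the saddle point was lowered by three tenths of a kcal/mol, a shift fitted to DFT on similar steps.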